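Start with the groups on and next to the reacting atoms, as the drawing has them: `CC(C)O[C:6](=[O:10])[CH:5]=[C:8]=[O:2].FC(F)(F)[C:7]#[CH:1]>>CC(C)O[c:6]1[o:10][c:7](C(F)(F)F)[cH:1][c:8](=[O:2])[cH:5]1`. The step drawn here, read from left to right, is a [4+2] cycloaddition of an alpha-oxoketene with an alkyne to a 4H-pyran-4-one.

The alpha-oxoketene `CC(C)O[C:6](=[O:10])[CH:5]=[C:8]=[O:2]` is a chain of three carbons, C6, C5 and C8. C8 is the ketene carbon: it carries O2 by a double bond and C5 by a double bond, and it bears no further group. C5, in the middle, bears one hydrogen. C6 is the carbon of an ester group: it holds O10 as its carbonyl oxygen and also carries an isopropoxy group, whose oxygen joins C6 to a carbon with two methyl groups and one hydrogen. The isopropoxy group sits on C6, the neighbour of O10 and of C5. The alkyne `FC(F)(F)[C:7]#[CH:1]` has two carbons joined by a triple bond. C7 bears the trifluoromethyl group, and C1 is the terminal carbon with one hydrogen.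

Two bonds form between these molecules. O10-C7 forms between the carbonyl oxygen of the ester group and the alkyne carbon with the trifluoromethyl group. C8-C1 forms between the ketene carbon and the alkyne carbon with the hydrogen. No bond breaks outright in the drawing; the others change order. C7-C1 drops to a double bond. C5-C8 drops to a single bond. O10-C6 drops to a single bond, and O10 becomes a ring oxygen. C6-C5 rises to a double bond.

The product `CC(C)O[c:6]1[o:10][c:7](C(F)(F)F)[cH:1][c:8](=[O:2])[cH:5]1` has a six-membered ring. Going round it, the atoms run O10, C7, C1, C8, C5, C6 and back to O10. The ring takes O10, C6, C5 and C8 from the alpha-oxoketene and C7 and C1 from the alkyne. C8 carries O2 as a carbonyl oxygen and lies three bonds from O10 whichever way round one counts. C6 keeps the isopropoxy group and C7 keeps the trifluoromethyl group, and these two carbons flank O10. Neither group has a bond that changes in this step; each stays on the atom that carries it. C1 and C5 keep one hydrogen each.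

Energies are electronic, at B3LYP-D3(BJ)/def2-SVP in the gas phase, counted from the complex of the two partners; how far a bond has come means the share made of its change in Wiberg bond order between the path's two ends. The barrier comes to 22.1 kcal/mol, the reaction energy to -46.4 kcal/mol. At the saddle point O10-C7 measures 2.07 Å (bond order 0.22) and C8-C1 measures 2.17 Å (bond order 0.28). 24%: so far, on the mean, the two forming bonds have come at the saddle point; over 244 steps of the class, computed alike, the median is 24%, and the middle eight tenths run from 15% to 27%: this step lies inside that span. Cut in two at their median reaction energy, -58.4 kcal/mol, these steps part so: the more downhill half has its saddle points at a median of 23%, the other half at 25%: in this class the bonds have come less far at the saddle points of the more downhill steps; this step is of the less downhill half. Over 154 classes computed alike the classes' saddle points lie at a median of 26% in the most downhill third of the classes, by their median reaction energies (-108.0 kcal/mol to -35.0 kcal/mol), of 39% in the middle third and of 51% in the third at the uphill end (-10.0 kcal/mol to +38.3 kcal/mol); this step's class, at -58.4 kcal/mol, stands in the first third; for related steps textbooks know this direction, the more downhill the earlier the saddle point, as the Hammond postulate. In 0 of every 100 steps of this step's class the bond that stands in O10-C7's place is further along at the saddle point than the one in C8-C1's, in 67 the other way round; in 33 the two are level or no call can be made; for this step no call can be made. Eight of ten or more of the steps of this step's class keep within 9 points of its median; allow for as much on a next step of the class; less far the more downhill that next step is.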